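The first thought on seeing the structures would go to the silyl group and to the amide unit that carries it. The step as drawn is `C[C:3](=[O:6])[N:8](CC#N)[SiH3:4]>>C/[C:3]([O:6][SiH3:4])=[N:8]\CC#N`. As drawn, from left to right, this step is a 1,3-shift of a silyl group from nitrogen to oxygen. On the left, Si4 is bonded to N8; N8 also carries the cyanomethyl group and is bonded to C3; and C3 carries a methyl group and a double bond to O6. On the right, Si4 is bonded to O6, which is joined to C3 by a single bond, and C3 is joined to N8 by a double bond. The bond Si4-O6 forms and the bond Si4-N8 breaks. N8-C3 rises to a double bond and C3-O6 drops to a single bond. The methyl group and the cyanomethyl group appear unchanged on both sides.

The forecaster reasoned that silicon should tolerate a bridging position between N8 and O6. The forecaster pictured a cyclic transition state with both of these atoms partly bound to silicon. The forecaster argued that the cyanomethyl group should reduce the donor ability of N8 and thereby weaken Si4-N8 in the reactant. It reasoned that the same group should also stabilise the lone pair on the imine nitrogen of the product. The forecaster judged that the two sides should lie roughly level in energy, so the transition state should sit near the middle of the path. Such a migration was thought to carry some intrinsic cost, and the flexibility of silicon should ease that cost. From this the forecaster inferred one figure for the barrier. The forecaster assumed that both reacting bonds should be stretched past normal single-bond lengths. It expected Si4-N8 to be the longer of the two at the transition state.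

Where does silicon sit at the saddle point? The optimised structure is a true saddle point, with a single imaginary frequency of 277i cm-1. The migrating silicon starts from Si4-N8 at 1.80 Å at the reactant end of the path. The saddle point has Si4-N8 at 2.04 Å at the transition state. The forecast of 2.10 Å for Si4-N8 was 0.06 Å too long, which counts as a hit. On the oxygen side, the product carries Si4-O6 at 1.72 Å at the product end of the path. At the saddle point the computed geometry holds Si4-O6 at 1.93 Å at the transition state. The forecast of 2.00 Å for Si4-O6 was 0.07 Å too long, which counts as a hit.

How do the energies run? As the convention for them, what follows is electronic energy at ωB97M-V/def2-TZVP on geometries from B3LYP-D3(BJ)/def2-SVP in the gas phase wherever nothing else is named, with each barrier counted from the reactant at its lowest located minimum. Between the two sides the calculation places a reaction energy of 2.0 kcal/mol in electronic energy between the separate, relaxed molecules of the two sides at ωB97M-V/def2-TZVP//B3LYP-D3(BJ)/def2-SVP in the gas phase. Continuum media come next. For the polar medium, going from the gas phase to the SMD (solvation model based on density) continuum model of acetonitrile at B3LYP-D3(BJ)/def2-SVP, in electronic energy, moves the barrier, counted from the reactant at its lowest located minimum, by 0.1 kcal/mol, which counts as about the same. With the other model of that medium, going from the gas phase to a conductor-like polarizable continuum model of acetonitrile at B3LYP-D3(BJ)/def2-SVP, in electronic energy, moves the barrier, counted from the reactant at its lowest located minimum, by 0.6 kcal/mol, which counts as about the same. For the apolar medium, going from the gas phase to the SMD (solvation model based on density) continuum model of toluene at B3LYP-D3(BJ)/def2-SVP, in electronic energy, moves the barrier, counted from the reactant at its lowest located minimum, by 0.0 kcal/mol, which counts as about the same. Its second model behaves in this way: going from the gas phase to a conductor-like polarizable continuum model of toluene at B3LYP-D3(BJ)/def2-SVP, in electronic energy, moves the barrier, counted from the reactant at its lowest located minimum, by 0.3 kcal/mol, which counts as about the same. On the height of the climb, keeping the structures of the saddle point and of the minima on both sides as B3LYP-D3(BJ)/def2-SVP gave them, the barrier in electronic energy above the reactant at its lowest located minimum in the gas phase is 14.0 kcal/mol at B3LYP-D3(BJ)/def2-SVP, 11.9 kcal/mol at B3LYP/6-31G(d), 12.8 kcal/mol at B3LYP-D3(BJ)/6-31G(d), 12.8 kcal/mol at ωB97X-D/def2-TZVP and 11.6 kcal/mol at ωB97M-V/def2-TZVP. The blind forecast of 24.0 kcal/mol for the barrier in electronic energy above the reactant at its lowest located minimum at ωB97M-V/def2-TZVP//B3LYP-D3(BJ)/def2-SVP in the gas phase was 12.4 kcal/mol too high.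

How do the charges and the bonds stand at the saddle point? Bond orders are Wiberg bond orders in the IAO basis and charges are IAO charges, at B3LYP-D3(BJ)/def2-SVP. Silicon has a charge of 0.75 e on Si4 at the reactant end of the path, set beside a charge of 0.78 e on Si4 at the transition state. The nitrogen has a charge of -0.44 e on N8 at the reactant end of the path, set beside a charge of -0.37 e on N8 at the transition state. The oxygen has a charge of -0.46 e on O6 at the reactant end of the path, set beside a charge of -0.51 e on O6 at the transition state. The two bonds to silicon appear as Si4-O6 with a bond order of 0.46 and Si4-N8 with a bond order of 0.45. Within the amide unit the same structure has N8-C3 with a bond order of 1.50 and C3-O6 with a bond order of 1.32. Measured against the two ends of the path, Si4-O6 stands at 60% of its change in bond order, and Si4-N8 stands at 47% of its change in bond order. In the motion across the saddle point, Si4-O6 makes up 52% of the stretching of the two forming and breaking bonds in the imaginary mode, and Si4-N8 makes up 48% of the stretching of the two forming and breaking bonds in the imaginary mode. Along the path the bonds change in one stage. On average the two forming and breaking bonds stand at 54% of their change in bond order at the transition state. The blind forecast that the transition state would be central holds: the transition state is central.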